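The forecaster's first thought would be of the ring carbon that carries the chlorine. I write the structures down: `C(c1[c:3](nc2sc(nn12)C)[Cl:7])(/C=C/c1cc(c(OC)c(c1)OC)OC)=O.c1c[n-:6]nc1>>c1(C)sc2n[c:3](-[n:6]3cccn3)c(C(/C=C/c3cc(OC)c(c(c3)OC)OC)=O)n2n1.[Cl-:7]`. As drawn, the step is an attack by an anionic nucleophile on a halogen-bearing aromatic carbon.

I read the drawing. The substrate has two fused five-membered rings. One ring carbon, C3, bears Cl7. The pyrazolide carries a formal negative charge on N6. In the product, N6 is bonded to C3 and chloride stands apart. C3-N6 forms. C3-Cl7 breaks. That makes two bonds to watch, one new and one lost. I commit to that reading.

Now the forecaster's reasoning, as I retell it. The forecaster reasoned that charge in the ring could spread onto the ring nitrogen beside C3 and onto the carbonyl oxygen, but it was mistaken about the nitrogen, since resonance shares the added charge between the acyl-bearing carbon and that oxygen. It judged that the acyl group would be the main activator. It reasoned that the bridgehead nitrogen would donate into the ring and leave it only moderately able to hold charge. The forecaster judged the pyrazolide a moderate nucleophile because two nitrogens would share its charge. It reasoned that much of the electrostatic attraction of the partners would be spent before attack. Chloride should be a good leaving group in the gas phase. The forecaster pictured one transition state with the incoming and outgoing bonds both partly made. It expected the carbon-chlorine bond to be clearly stretched and the new bond to be clearly longer than its final length. The forecaster guessed a value for the barrier and for each length.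

Now I turn to the calculation. The energies and geometries were produced by the neural network potential OrbMol v2. The scale is gas-phase free energy (low modes treated after Grimme, 298 K, 1 atm), from the complex of both partners.

How high is the step? I read a barrier of 18.4 kcal/mol. The blind guess of 15.0 kcal/mol for the barrier lay 3.4 kcal/mol too low. Just one starting arrangement and conformer of the partners was followed.

For the balance of the whole step I note a reaction energy that comes to -31.6 kcal/mol from one end of the path to the other, the products lying together as one complex.

Next I look at the saddle point itself. Wiberg bond orders and charges stem from GFN2-xTB.

What of the charge on each partner? The substrate has taken up electron density at the transition state, and the pyrazolide has given up electron density at the saddle point.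

I take the new bond now, C3-N6. The saddle point shows a C3-N6 bond order of 0.40 at the transition state and C3-N6 at 1.98 Å in the transition structure. The guess of 1.88 Å for C3-N6 came out 0.10 Å too short. In the product I read C3-N6 at 1.40 Å at the end of the path.

One bond remains, the one that breaks, C3-Cl7. The saddle point shows a C3-Cl7 bond order of 0.94 at the saddle point. On the reactant side I read C3-Cl7 at 1.71 Å at the reactant end of the path. At the saddle point I read C3-Cl7 at 1.76 Å in the transition structure. The guess of 1.98 Å for C3-Cl7 lay 0.22 Å too long. The potential imitates ωB97M-V with def2-TZVPD. To match DFT on steps of this kind, the energy of the saddle point was lowered by three tenths of a kcal/mol.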